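Start with the structures. The step is `C[N+:4](C)([CH2:2][CH3:3])[CH-:1][c:6]1ccccc1Cl>>[CH2:3]=[CH2:2].C[N:4](C)[CH2:1][c:6]1ccccc1Cl`. N4 carries the positive charge and two methyl groups. It also carries an ethyl group through C2. C3 is the far end of that ethyl group, and it holds H3. C1 carries the negative charge. C1 sits on N4 and bears a chlorophenyl ring through C6, with the chlorine on a ring carbon next to C6.

Now I list what must change. H3 moves from C3 to C1, so H3-C1 forms and H3-C3 breaks. C2-N4 breaks too. That frees the two carbons of the ethyl group, and C3-C2 rises to a double bond. I get the alkene `C=C` and the tertiary amine `C[N:4](C)[CH2:1][c:6]1ccccc1Cl`, with N4 still holding C1 and both methyl groups. The step drawn here, read from left to right, is an alpha',beta elimination of a free ammonium ylide over five centres, the ylide carbon taking the beta hydrogen, giving an alkene and a tertiary amine.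

Now the energies. The saddle point and the minima on both sides were optimised at B3LYP-D3(BJ)/def2-SVP in the gas phase. PBE0-D3(BJ)/def2-SVP and ωB97X-D/def2-TZVP are single points on those structures. I have three questions. How far does the barrier differ from level to level? How high is it at each level? What does the whole step come to?

Barriers are counted from the reactant at its lowest located minimum; unless something else is named they are given in electronic energy, in the gas phase, at B3LYP-D3(BJ)/def2-SVP.

I take the shifts one level at a time. Going from B3LYP-D3(BJ)/def2-SVP to PBE0-D3(BJ)/def2-SVP//B3LYP-D3(BJ)/def2-SVP, in electronic energy in the gas phase, raises the barrier, counted from the reactant at its lowest located minimum, by 2.7 kcal/mol. For the remaining level, going from B3LYP-D3(BJ)/def2-SVP to ωB97X-D/def2-TZVP//B3LYP-D3(BJ)/def2-SVP, in electronic energy in the gas phase, raises the barrier, counted from the reactant at its lowest located minimum, by 7.9 kcal/mol.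

Now the barriers themselves, level by level. Keeping the structures of the saddle point and of the minima on both sides as B3LYP-D3(BJ)/def2-SVP gave them, the barrier in electronic energy above the reactant at its lowest located minimum in the gas phase is 9.9 kcal/mol at B3LYP-D3(BJ)/def2-SVP, 12.6 kcal/mol at PBE0-D3(BJ)/def2-SVP and 17.8 kcal/mol at ωB97X-D/def2-TZVP.

That leaves the reactant against the separated alkene and amine. The calculation arrives at a reaction energy of -25.1 kcal/mol in electronic energy between the separate, relaxed molecules of the two sides at B3LYP-D3(BJ)/def2-SVP in the gas phase. Next I write down a reaction energy of -21.3 kcal/mol in electronic energy between the separate, relaxed molecules of the two sides at PBE0-D3(BJ)/def2-SVP//B3LYP-D3(BJ)/def2-SVP in the gas phase. The third entry is a reaction energy of -26.6 kcal/mol in electronic energy between the separate, relaxed molecules of the two sides at ωB97X-D/def2-TZVP//B3LYP-D3(BJ)/def2-SVP in the gas phase.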